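Trust the drawing first, and only the drawing: in `CN[C:4](=[O:6])[CH:7](C)[CH:5](O)[CH3:3]>>O[CH:5]=[CH2:3].CN/[C:4]([OH:6])=[CH:7]/C`, C5 carries a hydroxyl group and is bonded to the methyl carbon C3, which carries H3. C7 carries a methyl group and stands between C5 and the amide carbon C4. C4 bears the carbonyl oxygen O6 and a methylamino group. Which bonds must change? O6-H3 forms, while C3-H3 and C5-C7 break. C5-C3 rises to a double bond, C7-C4 rises to a double bond, and C4-O6 drops to a single bond. The reacting atoms form a ring of six atoms at the transition state.

What might one conclude from this much? The forecaster reasoned that the step would be uphill because both fragments would leave as enols. It argued that the hydroxyl group and the amide nitrogen would help only a little. The forecaster judged that pulling H3 off a methyl carbon through a cyclic arrangement would demand a great deal of energy. The forecaster reasoned that an uphill step should reach its transition state late. Within the hydrogen transfer, C3-H3 should start to change before O6-H3. The path should run in two stages: the hydrogen shift would come first and the C5-C7 cleavage would finish afterward.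

Claims like these need testing, so the terms come next. For all that comes below, energies are given in electronic energy at B3LYP-D3(BJ)/def2-SVP in the gas phase, unless something else is named, and a barrier is counted from the minimum at the reactant end of the path. For the bonds, by bond order is meant the Wiberg bond order in the IAO basis, by charge the IAO charge.

Where do O6-H3, C3-H3 and C5-C7 stand partway up the climb? 24% into the stretch of the path in which the bonds change, the electronic energy at B3LYP-D3(BJ)/def2-SVP in the gas phase stands at 32.1 kcal/mol above the minimum at the reactant end of the path; O6-H3 is 1.79 Å long (bond order 0.05), C3-H3 is 1.10 Å long (0.89), C5-C7 is 2.02 Å long (0.74). And where does the transition state lie? The transition state comes at 67% of the stretch of the path in which the bonds change. The blind forecast that the transition state would be late holds: judged by how far the bond changes have come, the transition state is late.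

What do the same three bonds look like at that point? 67% into the stretch of the path in which the bonds change, the electronic energy at B3LYP-D3(BJ)/def2-SVP in the gas phase stands at 61.1 kcal/mol above the minimum at the reactant end of the path; O6-H3 is 1.20 Å long (bond order 0.46), C3-H3 is 1.42 Å long (0.41), C5-C7 is 2.44 Å long (0.28). At 67% of that stretch the path is not yet at its end: the energy there lies 14.9 kcal/mol above the minimum at the product end of the path. The calculation gives a reaction energy of 46.2 kcal/mol in electronic energy between the minima at the two ends of the path at B3LYP-D3(BJ)/def2-SVP in the gas phase.

How tall is the climb from the reactant end? It comes out as a barrier of 61.1 kcal/mol in electronic energy above the minimum at the reactant end of the path at B3LYP-D3(BJ)/def2-SVP in the gas phase. Beside it stands a barrier of 68.6 kcal/mol in electronic energy above the minimum at the reactant end of the path at ωB97M-V/def2-TZVP//B3LYP-D3(BJ)/def2-SVP in the gas phase. The blind forecast of 50.0 kcal/mol for the barrier in electronic energy above the minimum at the reactant end of the path at B3LYP-D3(BJ)/def2-SVP in the gas phase came out 11.1 kcal/mol too low.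

Does H3 leave C3 before it arrives at O6? C3-H3 is half changed at 64% of the stretch of the path in which the bonds change, and O6-H3 is half changed at 65% of that stretch. At the transition state, C3-H3 and O6-H3 are about equally far along. The blind forecast that C3-H3 would change before O6-H3 along the path stays open: the calculation does not settle it.

And C5-C7, the one carbon skeleton bond that breaks? C5-C7 is half changed at 56% of the stretch of the path in which the bonds change. The blind forecast that the hydrogen shift would come first does not hold: C5-C7 is half changed before either C3-H3 or O6-H3. What, then, of the shape of the path? The blind forecast that the path would run in two stages does not hold: the path has a single stage.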